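Student: In this rearrangement the acid group seems to hop along the carbon chain; how does that hop look from one end of the path to the other?

Start at the reactant end, with every bond still as drawn. The molecule is `C/[CH:1]=[C:9](\C)[CH:6](O)[C:3](=O)O`. Read off the connections. C3 is the carbon of the carboxylic acid group, and it hangs on C6, the carbon that also carries the hydroxyl group. C6 is joined to C9, which bears a methyl group and is doubly bonded to C1. C1 carries a hydrogen and a methyl group of its own. Now look at the product, `C[CH:1]([C:3](=O)O)/[C:9](C)=[CH:6]\O`. There the acid carbon sits on C1, and the double bond lies between C9 and C6, with the hydroxyl group still on C6.

So the bookkeeping is short. C3-C1 forms. C6-C3 breaks. C9-C1 drops to a single bond, and C6-C9 rises to a double bond. The acid group travels from one end of a chain of three carbons to the other end, and the reacting atoms C3, C6, C9 and C1 form a ring of four atoms at the transition state.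

That leaves questions which the drawings alone cannot settle. Does C3 let go of C6 and then attach to C1, or do the two events share one motion? Where on the path does the transition state lie? How high is the barrier?

Two conventions are needed for the walk along the path. For the energies, what follows is electronic energy at B3LYP-D3(BJ)/def2-SVP in the gas phase wherever nothing else is named, with each barrier counted from the minimum at the reactant end of the path. For the bonds, by bond order is meant the Wiberg bond order in the IAO basis.

Now take a point close to the start of the stretch and look at C3, asking how it stands toward its old partner C6 and toward its new partner C1. In the calculation, 4% into the stretch of the path in which the bonds change, the electronic energy at B3LYP-D3(BJ)/def2-SVP in the gas phase stands at 35.6 kcal/mol above the minimum at the reactant end of the path; C3-C1 is 2.32 Å long (bond order 0.10), C6-C3 is 1.57 Å long (0.89).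

Next comes the question of sequence for the two bonds at C3. As the computed path has it, along the path C6-C3 and C3-C1 change together. As for the shape of the whole event, along the path the bonds change in one stage.

Where is the top? On the computed path the transition state comes at 48% of the stretch of the path in which the bonds change. What does the acid carbon look like in that region, held between two carbons? Here 50% into the stretch of the path in which the bonds change, the electronic energy at B3LYP-D3(BJ)/def2-SVP in the gas phase stands at 72.8 kcal/mol above the minimum at the reactant end of the path; C3-C1 is 1.90 Å long (bond order 0.49), C6-C3 is 1.89 Å long (0.46).

How high is the summit itself? The calculation gives a barrier in electronic energy above the minimum at the reactant end of the path at B3LYP-D3(BJ)/def2-SVP in the gas phase that comes to 72.9 kcal/mol. A single-point energy on the same geometry yields a barrier in electronic energy above the minimum at the reactant end of the path at ωB97M-V/def2-TZVP//B3LYP-D3(BJ)/def2-SVP in the gas phase that comes to 72.7 kcal/mol.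

Finally, go to the product end of the stretch and look at the same two distances from C3 once again, now asking what remains of the contact to C6 and how the link to C1 stands. At that end, 98% into the stretch of the path in which the bonds change, the electronic energy at B3LYP-D3(BJ)/def2-SVP in the gas phase stands at 29.3 kcal/mol above the minimum at the reactant end of the path; C3-C1 is 1.55 Å long (bond order 0.93), C6-C3 is 2.34 Å long (0.09).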